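Substituents stand on or beside the reacting atoms of both molecules in `O=c1o[cH:3][cH:4][cH:6][c:2]1C(F)(F)F.CS[C:7]#[C:5]C>>CS[C:7]1=[C:5](C)[C@@H:3]2OC(=O)[C@@:2]1(C(F)(F)F)[CH:6]=[CH:4]2`. As drawn, from left to right, this step is a Diels-Alder reaction of a 2-pyrone with an alkyne.

The pyrone is a six-membered ring of five carbons and one oxygen. Its carbonyl carbon is bonded on one side to the ring oxygen and on the other to C2, which bears the trifluoromethyl group and no hydrogen. From C2 the ring runs through C6 and C4, each bearing one hydrogen, to C3, which bears one hydrogen and is bonded to the ring oxygen. The reacting atoms of this molecule are C2 and C3, the two ends of that four-carbon chain. Drawn with alternating bonds, the chain has double bonds at C2-C6 and C4-C3 and a single bond at C6-C4.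

The alkyne is unsymmetrical. C7 carries a methylthio group, attached through sulfur, and C5 carries a methyl group, with no hydrogen on either alkyne carbon.

Two bonds form in this step. C2-C7 joins the carbon bearing the trifluoromethyl group to the carbon bearing sulfur, and C3-C5 joins the carbon bearing the ring oxygen to the carbon bearing the methyl group. Within the pyrone, C2-C6 drops to a single bond, C4-C3 drops to a single bond, and C6-C4 rises to a double bond. In the alkyne, C7-C5 drops to a double bond.

The product is a bridged bicycle with C2 and C3 as its bridgeheads. Three bridges link them: C6 and C4, C7 and C5, and the ester unit of carbonyl carbon and ring oxygen. C2 now has four single bonds to carbon, and C3 bears its hydrogen, the ring oxygen, C4 and C5.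

Both barriers count from the separated molecules, at B3LYP-D3(BJ)/def2-SVP, with geometries and harmonic frequencies of that level, as ideal gases at 298.15 K and 1 atm each; in this class two molecules meet at the saddle point. Added here are the changes in zero-point energy and thermal enthalpy and the entropy term, which is minus the temperature times the change in entropy. In electronic energy 16.3 kcal/mol, in free energy 31.2 kcal/mol: this reaction's correction comes to +14.9 kcal/mol. The entropy term alone comes to +14.6 kcal/mol: at the saddle point two molecules move as one unit, and free motion has turned into vibration. In the 157 reactions counted for this class the median correction is +13.5 kcal/mol, four in five from +12.4 kcal/mol to +14.8 kcal/mol; here it lies over that range. What to try on a further reaction of the class: add 13.5 kcal/mol, allow a margin of 1.3 kcal/mol; at least four cases in five stayed inside that. Here: 16.3 kcal/mol plus 13.5 kcal/mol makes 29.8 kcal/mol, against 31.2 kcal/mol computed: 1.4 kcal/mol apart, outside the margin.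

How often such an estimate holds was counted on some computed cases of the class; for further cases it may hold less often.

On the same geometries the more reliable ωB97M-V/def2-TZVP gives this step an electronic barrier of 23.9 kcal/mol.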